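The ring of atoms in which the bonds change has six members at the saddle point of this step and the shape of a chair; the step, written with its labels, is `COC(OC)/[CH:2]=[CH:3]\[O:5][CH2:8][CH:9]=[CH2:4]>>COC(OC)[C@@H:2]([CH2:4][CH:9]=[CH2:8])[CH:3]=[O:5]`. The reactant is an open chain. Start at C2, which carries the acetal carbon with its two methoxy groups and is joined by a double bond to C3. C3 is bonded to O5, O5 to the methylene carbon C8, C8 to C9, and C9 by another double bond to the methylene end C4. As drawn, the acetal carbon and O5 stand on the same side of the double bond between C2 and C3.

Read along this chain, C2 and C4 are the two ends, and the bond between O5 and C8 is the middle one of five. Reactant and product hold the same atoms, so one molecule goes in and one isomer comes out: this is a Claisen rearrangement of an allyl vinyl ether. The product shows what has to happen in the chain. C2-C4 forms, and that joins the two ends. O5-C8 breaks, and that parts the chain in its middle. C3-O5 rises to a double bond, which makes C3 an aldehyde carbon. C8-C9 rises to a double bond, which makes C8 a terminal methylene group. C2-C3 drops to a single bond, and C9-C4 drops to a single bond. In the reactant C8 holds the allyl group to O5; in the product C4 holds it to C2, so the allyl group is attached through its other end. C2 in the product carries four different groups, a hydrogen, the acetal carbon, C3 and C4, and the drawing gives one configuration at it.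

Each number in a solvent rests on single points at the gas-phase geometries, in electronic energy at B3LYP-D3(BJ)/def2-SVP, and is set against the gas phase; the barrier is counted from the minimum at the reactant end of the path; up to 0.5 kcal/mol counts as about the same. The calculation finds a barrier of 24.7 kcal/mol in the gas phase for this step. In the conductor-like model acetonitrile lowers the barrier by 0.3 kcal/mol and toluene lowers it by 0.1 kcal/mol: both count as about the same as in the gas phase. In SMD acetonitrile lowers the barrier by 0.1 kcal/mol and toluene lowers it by 0.1 kcal/mol: both count as about the same as in the gas phase. For each solvent the two continuum models, the conductor-like one and SMD, give barriers within 0.5 kcal/mol of each other. Charges are IAO charges. As drawn, the labelled atoms are the chain atoms C2, C3, O5, C8, C9 and C4, and at them C2-C4 forms, O5-C8 breaks, C3-O5 rises to a double bond, C8-C9 rises to a double bond, C2-C3 drops to a single bond and C9-C4 drops to a single bond. Signs aside, the labelled atoms bear 0.16 e more charge at the transition state than at the reactant end of the path. In every 100 steps computed alike whose labelled atoms bear over 0.10 e more charge, signs aside, at the transition state, acetonitrile in the conductor-like model lowers the barrier in 71, raises it in 9 and leaves it about the same in 20: this step belongs to the 20 with about the same barrier; in SMD acetonitrile leaves this step's barrier about the same.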